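In `CC[O:9][C:5]1(COC(C)C)[N:1]=[N:7]1>>CC[O:9][C:5]COC(C)C.[N:1]#[N:7]`, the bonds that have to be broken are C5-N1 and C5-N7, and no new bond joins atoms that were apart. The step drawn here, read from left to right, is a loss of dinitrogen from a diazirine to a carbene. The reactant `CC[O:9][C:5]1(COC(C)C)[N:1]=[N:7]1` is built on a three-membered ring of C5, N1 and N7. N1 and N7 are joined to each other by a double bond; each nitrogen has C5 as its one other neighbour and carries no hydrogen. C5 is the one carbon of the ring and has four bonds: two into the ring, one to O9 of an ethoxy group, and one to the methylene carbon of an isopropoxymethyl group. The ether oxygen of that group stands one carbon away from C5. The drawing shows no formal charge on any atom. Loss of C5-N1 and C5-N7 opens the ring on both sides of C5 and gives `[N:1]#[N:7]`, with N1-N7 drawn as a triple bond. In the other product, `CC[O:9][C:5]COC(C)C`, C5 is the carbene centre and bears two bonds, one to O9 and one to the methylene carbon. Geometries from B3LYP-D3(BJ)/def2-SVP; on them electronic energies in the gas phase, barriers from the reactant at its lowest located minimum. Between B3LYP/def2-SVP and B3LYP-D3(BJ)/def2-SVP this step's barrier moves by -0.5 kcal/mol: from 25.6 kcal/mol to 25.1 kcal/mol. In its class the 106 steps computed alike have a median move of -0.3 kcal/mol; eight of ten moves range from -0.8 kcal/mol to +0.6 kcal/mol: this step lies inside that span. At -0.3 kcal/mol the class's median move adds little, so the allowance matters most; on a next step computed alike the B3LYP/def2-SVP barrier and the class's median together estimate the barrier that B3LYP-D3(BJ)/def2-SVP would give, allowance 0.9 kcal/mol: for eight of ten or more of the counted steps the allowance was enough. This step's own barriers, 25.6 kcal/mol at B3LYP/def2-SVP and 25.1 kcal/mol at B3LYP-D3(BJ)/def2-SVP, differ by 0.5 kcal/mol; after the median is added the sum, 25.3 kcal/mol, stands 0.2 kcal/mol away, within the allowance. The 106 steps counted include this step.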